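`C/[CH:4]=[CH:8]/[CH:9]=[CH2:2].N#C[C:5]#[C:6]C#N>>C[C@H:4]1[CH:8]=[CH:9][CH2:2][C:5](C#N)=[C:6]1C#N`

`CS(=O)(=O)/[CH:4]=[CH:8]/[CH:9]=[CH2:2].N#C[C:5]#[C:6]C#N>>CS(=O)(=O)[C@H:4]1[CH:8]=[CH:9][CH2:2][C:5](C#N)=[C:6]1C#N`

Each of the two reactions drawn here, read from left to right, is a Diels-Alder reaction with an alkyne as the dienophile.

Both the methyl member and the methylsulfonyl member start from the same alkyne, whose two carbons C5 and C6 each carry a cyano group. The other partner has the same carbon skeleton in both: a diene running C2, C9, C8, C4, with double bonds C2-C9 and C8-C4. C2 is a bare methylene end in both. Two new bonds form in the same step, C2-C5 and C4-C6, and they tie the ends of the diene to the two alkyne carbons. No bond breaks outright. C2-C9 drops to a single bond, C8-C4 drops to a single bond, C9-C8 rises to a double bond, and the triple bond C5-C6 ends as a double bond. The one group that is changed stands on C4: a methyl group in the methyl member, and a methylsulfonyl group, bound through its sulfur, in the methylsulfonyl member. C4 is itself a reacting atom, a carbon that takes on a new bond. Each product is a ring of six carbons. Its double bonds are C9-C8 and C5-C6, the cyano groups stand on C5 and C6, C2 is a methylene, and C4 carries one hydrogen and the changed group.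

No structure is optimised anew for either level: the geometries are those of B3LYP-D3(BJ)/def2-SVP; for either member a barrier is the height above the separated molecules; no lower barrier is named where the two lie within 1.0 kcal/mol; electronic energy and the gas phase hold for every barrier here.

At B3LYP-D3(BJ)/def2-SVP one finds a barrier of 8.7 kcal/mol for the methyl member and of 15.3 kcal/mol for the methylsulfonyl member; the gap is 6.6 kcal/mol, and the lower barrier is the methyl member's.

For the methyl member the barrier at ωB97M-V/def2-TZVP is 14.4 kcal/mol, for the methylsulfonyl member it is 21.8 kcal/mol; between the two lies a gap of 7.4 kcal/mol, the methyl member being the lower.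

Between B3LYP-D3(BJ)/def2-SVP and ωB97M-V/def2-TZVP the two barriers move by +5.7 kcal/mol (the methyl member) and +6.5 kcal/mol (the methylsulfonyl member); the gap, the methylsulfonyl member's barrier less the methyl member's, goes from +6.6 kcal/mol to +7.4 kcal/mol: a move of 0.8 kcal/mol.

Over 67 counted pairs, made of 89 reactions of this class, the sizes of the moves have these medians: 5.5 kcal/mol for a barrier, 0.5 kcal/mol for a gap; for eight of ten gaps the move is 0.9 kcal/mol or less; of the 44 pairs whose gap is called at B3LYP-D3(BJ)/def2-SVP, the order is kept at ωB97M-V/def2-TZVP by 39, turned round by 1 and too close to call for 4; this pair is among those counted.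

When a further pair of the class is taken up, the gap at B3LYP-D3(BJ)/def2-SVP carries over to ωB97M-V/def2-TZVP as it is, within 0.9 kcal/mol in eight cases of ten; the barriers themselves move at least twice as far: 5.5 kcal/mol in the median against 0.5 kcal/mol; these numbers leave aside how near either level comes to the truth.

Worked on this pair: a move of 0.8 kcal/mol, within the 0.9 kcal/mol that eight of ten keep; and the order stands: the lower barrier is the methyl member's at B3LYP-D3(BJ)/def2-SVP and at ωB97M-V/def2-TZVP.

How often such an estimate holds was counted on some computed cases of the class; for further cases it may hold less often.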